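`C[C:8](C/[N:3]=[CH:5]\C)=[C:9]=O`

Both reactions start from one chain that carries an imine at one end and a ketene at the other, joined through a methylene group. In both, the bond C5-C9 forms between the imine carbon and the central ketene carbon, and the bond C8-N3 forms between the substituted ketene carbon and the imine nitrogen. The reacting atoms C5, N3, C8 and C9 make up a ring of four atoms at the transition state. The product is a bicycle in which a three-membered ring holding nitrogen shares an edge with a four-membered ketone ring.

What is changed is the group on C8. In the methyl member, `C[C:8](C/[N:3]=[CH:5]\C)=[C:9]=O>>C[C:8]12C[N:3]1[CH:5](C)[C:9]2=O`, C8 bears a methyl group. In the hydrogen member, `C/[CH:5]=[N:3]\C[CH:8]=[C:9]=O>>C[C@H:5]1[C:9](=O)[C@H:8]2C[N:3]21`, C8 bears a hydrogen atom. C8 is itself an atom that gains a bond, the one to N3.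

What does this one change do to the height of the barrier? Throughout, energies are given in electronic energy at ωB97M-V/def2-TZVP//B3LYP-D3(BJ)/def2-SVP in the gas phase, unless something else is named, and a barrier is counted from the minimum at the reactant end of the path. According to the calculation, from the hydrogen member to the methyl member the barrier in electronic energy above the minimum at the reactant end of the path at ωB97M-V/def2-TZVP//B3LYP-D3(BJ)/def2-SVP in the gas phase goes down by 5.8 kcal/mol, from 45.3 kcal/mol to 39.5 kcal/mol.

The varied group stands on C8. The bond to ask about next is C8-N3: how far has it come at each saddle point? For this question, by bond order is meant the Wiberg bond order in the IAO basis, at B3LYP-D3(BJ)/def2-SVP. In the optimised structures, C8-N3 has covered 33% of the way to its product bond order at the transition state of the methyl member, and C8-N3 has covered 38% of the way to its product bond order at the transition state of the hydrogen member.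

Which of the two new bonds has come further in each member? At the transition state of the methyl member, C5-C9 is further along than C8-N3. Likewise, C5-C9 is further along than C8-N3 at the transition state of the hydrogen member.

What of the other measures of the saddle point? Computed side by side, the two members are about the same in the mean share of their change in bond order that the two forming bonds have made, the share of its change in bond order that C5-C9 has made and the synchronicity, all at the transition state. As for its place along the path, the transition state is central in both members.

Where does the step end in energy? Between the two end points, the reaction energy in electronic energy between the minima at the two ends of the path at ωB97M-V/def2-TZVP//B3LYP-D3(BJ)/def2-SVP in the gas phase for the hydrogen member, 10.4 kcal/mol, is higher than that for the methyl member, 4.9 kcal/mol.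

What do the barriers look like at the level of the geometries? The methyl member has a 36.3 kcal/mol barrier in electronic energy above the minimum at the reactant end of the path at B3LYP-D3(BJ)/def2-SVP in the gas phase for the methyl member. The hydrogen member has a 42.6 kcal/mol barrier in electronic energy above the minimum at the reactant end of the path at B3LYP-D3(BJ)/def2-SVP in the gas phase for the hydrogen member.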